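`COC(=O)[C:2]1=[C:7](c2cccc(F)c2)[C@@H:9]2O[C@H:5]1[CH:3]=[CH:1]2`

Start with what the drawing shows you. An ester group sits on C2, a fluorophenyl group sits on C7, and a double bond joins those two carbons. C2 is bonded to the bridgehead C5, C7 is bonded to the bridgehead C9, and one oxygen atom bridges C5 and C9. What about the other side of the bicycle? There C1 and C3 form a second double bond. They carry hydrogen and nothing else, and they are tied to the bridgeheads through C9-C1 and C5-C3. So no substituent stands on C1 or C3, and both groups sit on the carbons next to the bridgeheads.

Here is the step as drawn, with the reacting atoms numbered: `COC(=O)[C:2]1=[C:7](c2cccc(F)c2)[C@@H:9]2O[C@H:5]1[CH:3]=[CH:1]2>>COC(=O)[c:2]1[c:7](-c2cccc(F)c2)[cH:9]o[cH:5]1.[CH:1]#[CH:3]`. As drawn, from left to right, this step is a retro-Diels-Alder loss of an alkyne from a 7-oxanorbornadiene to a furan.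

Read the two sides against each other and you can list the changes. Two bonds break, C9-C1 and C5-C3. The ring made of C2, C7, C9, the oxygen and C5 stays together and becomes the furan. In that ring C9-C7 and C2-C5 gain double-bond character, while C7-C2 drops to a single bond. C1 and C3 leave as the alkyne, joined by a triple bond. Which parts stay as they are? The ester group and the fluorophenyl group keep their carbons on both sides of the arrow, and the oxygen stays bonded to C5 and C9.

What would you forecast from the structures alone? Try it yourself, and then compare your thoughts with those of a blind forecaster. The forecaster reasoned that the bridge oxygen already predisposed the ring toward the furan, and it expected a moderate barrier for that reason. The substituents were expected to act only indirectly, since they sit on the carbons of the future furan ring. The ester group on C2 was thought to pull electron density from C5. The forecaster argued that the bond to the more electron-poor bridgehead should loosen first. The forecaster reasoned that the conjugated ester could take up the developing partial charges. The aryl group on C7 was thought to help C9 less. The forecaster concluded that C5-C3 should change before C9-C1. The forecaster pictured a single stage with no intermediate, and it judged that the transition state should be central.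

Now walk the path from the reactant end. Unless something else is named, an energy here is an electronic energy at B3LYP-D3(BJ)/def2-SVP in the gas phase, and a barrier is counted from the minimum at the reactant end of the path. For the bonds, by bond order is meant the Wiberg bond order in the IAO basis, by charge the IAO charge. Keep your eye on the two bonds that break. Where do C9-C1 and C5-C3 stand near the start? 3% into the stretch of the path in which the bonds change, the electronic energy at B3LYP-D3(BJ)/def2-SVP in the gas phase stands at 6.6 kcal/mol above the minimum at the reactant end of the path; C9-C1 is 1.71 Å long (bond order 0.89), C5-C3 is 1.61 Å long (0.92).

How high does the path go, and where is its summit? The transition state comes at 53% of the stretch of the path in which the bonds change. At that summit the calculation finds a barrier in electronic energy above the minimum at the reactant end of the path at B3LYP-D3(BJ)/def2-SVP in the gas phase that comes to 37.7 kcal/mol. Next to it stands a barrier in electronic energy above the minimum at the reactant end of the path at ωB97M-V/def2-TZVP//B3LYP-D3(BJ)/def2-SVP in the gas phase that comes to 41.5 kcal/mol. For the height, the blind forecast of 28.0 kcal/mol for the barrier in electronic energy above the minimum at the reactant end of the path at B3LYP-D3(BJ)/def2-SVP in the gas phase came out 9.7 kcal/mol too low.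

And the position of the summit? The blind forecast that the transition state would be central does not hold: judged by how far the bond changes have come, the transition state is late.

How many stages does the path run in? The forecast that the path would run in one stage holds: the path runs in one stage.

Do the two breaking bonds change together or one after the other? Each bond has its own mark on the path. C9-C1 reaches half of its change at 43% of the stretch of the path in which the bonds change; C5-C3 reaches half of its change at 48% of that stretch. As to the sequence, the blind forecast that C5-C3 would change before C9-C1 along the path stays open: the calculation does not settle it.

Now go on beyond the transition state. What do the same two bonds look like there, and how much energy is still in the molecule? 73% into the stretch of the path in which the bonds change, the electronic energy at B3LYP-D3(BJ)/def2-SVP in the gas phase stands at 32.1 kcal/mol above the minimum at the reactant end of the path; C9-C1 is 2.42 Å long (bond order 0.14), C5-C3 is 2.31 Å long (0.17). The point at 73% of that stretch is not the path's end: its energy stands 20.5 kcal/mol above the minimum at the product end of the path. The step has a reaction energy of 11.6 kcal/mol in electronic energy between the minima at the two ends of the path at B3LYP-D3(BJ)/def2-SVP in the gas phase.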